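The problem as set: for `C[CH:5]=[O:9].C=[C:4](C)[C:2](C)(O)[OH:6]>>C[C:2](O)=[O:6].C=[C:4](C)[CH:5](C)[OH:9]`, how high is the barrier, and how long are C4-C5, H6-O9, C2-C4 and O6-H6 at the transition state? The convention comes next. Bond orders (Wiberg, IAO basis) and IAO charges are ours, at B3LYP-D3(BJ)/def2-SVP on the geometries of the RGD1 data set. The saddle point and the energies are that set's own: electronic energies at B3LYP-D3/TZVP in the gas phase, each side as the set optimised it, each molecule on its own. The set assigned the saddle point to this reaction with a trained classifier, and it reports no path followed from it at a DFT level.

I read the structures. In the reactant `C=[C:4](C)[C:2](C)(O)[OH:6]`, C2 carries two hydroxyl groups, a methyl group and the alkenyl carbon C4. The partner `C[CH:5]=[O:9]` brings the carbonyl pair C5 and O9. In the products, C4 is bonded to C5 and the former H6 sits on O9. So two bonds form, C4-C5 and H6-O9. Two bonds break, C2-C4 and O6-H6. C2-O6 rises to a double bond, and C5-O9 drops to a single bond. I count the reacting atoms: H6, O6, C2, C4, C5, O9. They form a ring of six atoms at the transition state.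

Now the height. The forecaster reasoned that cutting a carbon-carbon bond to an alkenyl carbon should be costly, because such a group would be a poor leaving group. It thought that the strong acid carbonyl and the second hydroxyl group on C2 would offset part of that cost. The forecaster also expected contact between the partners to pull the saddle point down somewhat.

Now the geometry. The forecaster argued that a proton on O9 should make C5 a better target, and that taking H6 off O6 should push C4 out. It expected H6 to stand near the middle between the two oxygens. It expected C4-C5 to be long, as a carbon shared between two centres would be.

I turn to the energies. The computed climb is a barrier of 40.6 kcal/mol above the separate reactants. On the height, the blind forecast of 38.0 kcal/mol for the barrier lies 2.6 kcal/mol under the calculated value. For the balance of the two sides I note a reaction energy that comes to -9.6 kcal/mol. The way back has a reverse barrier above the separate products that comes to 50.2 kcal/mol.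

What does the ring look like? The optimised saddle point has lengths of 1.92 Å for C4-C5 and 1.11 Å for H6-O9 and 1.81 Å for C2-C4 and 1.31 Å for O6-H6 at the transition state. For the carbon-carbon contact, the forecast of 2.10 Å for C4-C5 is 0.18 Å longer than the calculated value. The forecast of 1.20 Å for H6-O9 is 0.09 Å longer than the calculated value and counts as a hit. How far has each carbon bond come? C4-C5 has made 54% of its change in bond order, and C2-C4 has made 35% of its change in bond order. Across the ring, on average the four forming and breaking bonds stand at 52% of their change in bond order.

In short: a barrier of 40.6 kcal/mol above the separate reactants at B3LYP-D3/TZVP; C4-C5 at 1.92 Å and H6-O9 at 1.11 Å and C2-C4 at 1.81 Å and O6-H6 at 1.31 Å at the transition state.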